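The forecaster thought of a concerted cycloreversion in which the bicycle would expel dinitrogen. The reactant is `C[C@@H]1[C@@H](S(C)(=O)=O)[C@H:8]2[N:1]=[N:5][C@:6]1(C)[N:4]=[N:2]2`, a bicycle with three bridges between the carbons C6 and C8. Two of these bridges are the nitrogen-nitrogen double bonds N1-N5 and N4-N2. The third bridge consists of two carbons, one bearing a methyl group and the other a methylsulfonyl group, and the sulfonyl-bearing carbon is joined to C8. C6 bears a methyl group and no hydrogen, whereas C8 bears one hydrogen. The bonds C6-N4 and N2-C8 break, and N2 and N4 leave as dinitrogen, `N#N`. C6-N5 rises to a double bond, C8-N1 rises to a double bond, N4-N2 rises to a triple bond and N1-N5 drops to a single bond. What remains is the six-membered ring of `CC1=NN=C[C@H](S(C)(=O)=O)[C@H]1C`.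

The forecaster judged the two breaking bonds to be unequal. The forecaster reasoned that the fully substituted C6 would stabilise partial positive charge or radical character better, and it concluded that C6-N4 should be the longer bond at the transition state. The forecaster reasoned that the methylsulfonyl group next to C8 would disfavour charge there, and it expected N2-C8 to stay a little shorter. The forecaster assumed a strongly downhill step releasing a very stable small molecule, and it concluded that the transition state should come early. The forecaster expected that release and the conjugation gained in the new ring to push the barrier down.

Energies come next. For all of them, the level is ωB97M-V/def2-TZVP//B3LYP-D3(BJ)/def2-SVP in the gas phase and the energies are given in electronic energy, unless something else is named; a barrier is counted from the minimum at the reactant end of the path. Across the step the calculation finds a reaction energy in electronic energy between the minima at the two ends of the path at ωB97M-V/def2-TZVP//B3LYP-D3(BJ)/def2-SVP in the gas phase that comes to -35.1 kcal/mol. What height does the path reach on its way to the products? On the geometries optimised at B3LYP-D3(BJ)/def2-SVP, the saddle point's and those of the minima on both sides, the barrier in electronic energy above the minimum at the reactant end of the path in the gas phase comes to 8.6 kcal/mol at B3LYP-D3(BJ)/def2-SVP, 10.9 kcal/mol at M06-2X/6-31G(d), 10.0 kcal/mol at M06-2X/def2-TZVP, 11.9 kcal/mol at PBE0-D3(BJ)/def2-SVP and 11.4 kcal/mol at ωB97M-V/def2-TZVP. The blind forecast of 15.0 kcal/mol for the barrier in electronic energy above the minimum at the reactant end of the path at ωB97M-V/def2-TZVP//B3LYP-D3(BJ)/def2-SVP in the gas phase lies 3.6 kcal/mol over the calculated value.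

The geometry of the breaking bonds is the next question. These bonds start from C6-N4 at 1.49 Å at the reactant end of the path and N2-C8 at 1.48 Å. The computed saddle point has C6-N4 at 1.81 Å at the transition state. The forecast of 2.05 Å for C6-N4 is 0.24 Å longer than the calculated value. At the other bridgehead, the optimised structure has N2-C8 at 1.81 Å. The forecast of 1.95 Å for N2-C8 is 0.14 Å longer than the calculated value and counts as a hit.

The electronic side of the step comes last. For this part, the charges are IAO charges and the bond orders are of Wiberg's kind, in the IAO basis, at B3LYP-D3(BJ)/def2-SVP. The two breaking bonds stand at a C6-N4 bond order of 0.56 at the transition state and an N2-C8 bond order of 0.57. The new ring shows a C6-N5 bond order of 1.24, a C8-N1 bond order of 1.27 and an N1-N5 bond order of 1.55. The departing nitrogen unit has an N4-N2 bond order of 2.34. On its atoms, the calculation places -0.11 e on N4 at the reactant end of the path and -0.05 e on N4 at the transition state. The partner atom carries -0.10 e on N2 at the reactant end of the path and -0.04 e on N2 at the transition state. The path has a single stage, and along the path C6-N4 and N2-C8 change together. C6-N4 has covered 42% of the way to its product bond order at the transition state, and N2-C8 has covered 41% of the way to its product bond order. The two breaking bonds have made 41% of their change in bond order on average. The blind forecast that the transition state would be early does not hold: the saddle point is central.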